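Look at which groups sit on the reacting atoms, as drawn here: `N[C:7]1([OH:4])OO[C:5](=O)[O:2]1>>N[C:7](OO[C:5](=O)[OH:4])=[O:2]`. The steps classed with this one are steps that start from one molecule, taken from two public data sets and computed anew; they share one pattern of bonds with it: a carbon-oxygen bond forms, two carbon-oxygen bonds break and a carbon-oxygen single bond becomes a double bond. Membership goes by the changing bonds and by which of them share an atom, not by what else the molecule bears; the largest member has 10 non-hydrogen atoms.

What do you have on the left? The reactant is a ring of five atoms, and two of its ring oxygens are bonded to each other. Now take the carbons. C7 bears an amino group and the hydroxyl oxygen O4, and its other two bonds are ring bonds, one to O2 and one to an oxygen of the linked pair. C5 bears a carbonyl oxygen, and its two ring bonds go to O2 and to the other oxygen of that pair. O2 bridges C5 and C7.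

Which bonds change? At O4, C5-O4 forms and C7-O4 breaks. At O2, C5-O2 breaks and C7-O2 rises to a double bond. What do these four atoms do at the saddle point? There, C5, O4, C7 and O2 form a ring of four atoms.

And what is new on the right? The product is an open chain: C7 now bears O2 as a carbonyl oxygen beside its amino group, and C5 now bears O4 as a hydroxyl group beside its carbonyl oxygen.

In this class one molecule passes through the saddle point; its barriers here are measured from the minimum at the reactant end of the path, at B3LYP-D3(BJ)/def2-SVP, gas phase, on that level's own geometries and harmonic frequencies. To the electronic barrier is added the change in zero-point energy, the energy that a molecule's vibrations keep even at absolute zero. A correction of -1.1 kcal/mol leads from this step's barrier of 50.8 kcal/mol in electronic energy to 49.7 kcal/mol with zero-point energy. The class is counted over 110 steps: their median correction is -2.7 kcal/mol, and four in five of them fall between -3.4 kcal/mol and -1.6 kcal/mol; the step told here lies over that range. Taking 2.7 kcal/mol off the electronic barrier of each of these steps gave the one with zero-point energy to within 1.1 kcal/mol in at least four cases in five: the margin to keep. Here: 48.1 kcal/mol with the median correction, 49.7 kcal/mol by the calculation: 1.6 kcal/mol apart, outside the margin.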